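`FC(F)(F)O[C@H:2]([CH:1]=[CH2:9])[O:8][C:6]#[N:7]`

In this step N7-C9 forms and O8-C2 breaks, and N7 and C9 start at opposite ends of a chain of six atoms. That chain can be read off the reactant, `C=C[C@H](OC#N)OC(F)(F)F`, labelled `FC(F)(F)O[C@H:2]([CH:1]=[CH2:9])[O:8][C:6]#[N:7]`. C9 is the methylene end of a vinyl group and is double-bonded to C1. C1 is singly bonded to C2, C2 to O8 and O8 to C6, and C6 is triply bonded to N7.

C2 is the one stereogenic centre of the reactant. It bears a hydrogen, the vinyl group through C1, O8 with its cyano group, and the oxygen of a trifluoromethoxy group. Two oxygens therefore sit on C2. C1 carries one hydrogen and C9 carries two, while C6 and N7 carry none.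

Along the chain, the remaining bonds change as drawn. C6-O8 rises to a double bond, C2-C1 rises to a double bond, and C1-C9 drops to a single bond. N7-C6 goes from the triple bond of the reactant to a double bond in the product. At the transition state, the reacting atoms form a ring of six atoms.

The product is `O=C=NC/C=C\OC(F)(F)F`, labelled `FC(F)(F)O/[CH:2]=[CH:1]\[CH2:9][N:7]=[C:6]=[O:8]`. The trifluoromethoxy group stays on C2, and none of its own bonds changes. C2 now keeps one hydrogen and is a doubly bonded carbon, no longer a stereogenic centre. The double bond between C2 and C1 is drawn (Z), with the oxygen on C2 and the methylene carbon C9 on the same side. C9 remains a methylene group, now placed between C1 and N7. C6 stays bonded to both N7 and O8, and O8 is now a terminal oxygen. In the reactant, oxygen links the cyano unit to the carbon chain; in the product, nitrogen does.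

48 reactions that we have computed ourselves make up a card of this reaction's class: each, as drawn, a [3,3]-sigmatropic rearrangement of an allylic cyanate or thiocyanate to an isocyanate or isothiocyanate, each with a path that joins its two ends; all of them are computed here along the path that forms the new stereogenic double bond in the (Z) form, and start from an allyl cyanate or allyl thiocyanate. A barrier counts from the minimum at the reactant end of the path; all energies are electronic, at ωB97M-V/def2-TZVP//B3LYP-D3(BJ)/def2-SVP in the gas phase. On the card the middle eight tenths of the barriers run from 14.2 kcal/mol to 19.8 kcal/mol, around a median of 17.6 kcal/mol. As an estimate for a member left out, the median of the others has a mean absolute error of 2.0 kcal/mol; for 67% of the members it lies within two kcal/mol. For this reaction the estimate, the median of the other members, is 17.6 kcal/mol. The calculation gives a barrier of 19.5 kcal/mol. That lies inside the span of the card's middle eight tenths. The estimate missed by 1.9 kcal/mol, too low; that is about as large as the card's mean error of 2.0 kcal/mol. At the saddle point, N7-C9 measures 2.40 Å to 2.65 Å in eight of ten of the card's reactions, 2.56 Å by the card's estimate and 2.49 Å in the calculation; O8-C2 measures 1.97 Å to 2.13 Å in eight of ten of the card's reactions, 2.04 Å by the card's estimate and 2.05 Å in the calculation. Judged by how far the bond changes have come, the transition state is central.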